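`CC1(C)[C@@H](C=O)[C@@H:1]2[C:5](=O)[O:8][C@H:6]1[CH:2]=[CH:7]2`

A: Two bonds have to break, C1-C5 and C6-O8, in `CC1(C)[C@@H](C=O)[C@@H:1]2[C:5](=O)[O:8][C@H:6]1[CH:2]=[CH:7]2>>O=[C:5]=[O:8].CC1(C)[C@@H](C=O)[CH:1]=[CH:7][CH:2]=[CH:6]1`.

B: And what has to be made?

A: Nothing joins two atoms that were apart. C1-C7 rises to a double bond, C2-C6 rises to a double bond, C7-C2 drops to a single bond, and O8-C5 rises to a double bond. C5 leaves with both its oxygens, and the ring that stays has six carbons, with two methyl groups on one and a formyl group on another.

A: As drawn, from left to right, this step is a retro-Diels-Alder loss of carbon dioxide from the bicyclic adduct of a 2-pyrone and an alkene.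

B: How high is the saddle point on the way there, and which number do we call the barrier?

A: Start from the bare electronic energy. Unless the sentence names something else, read every energy as electronic energy at ωB97M-V/def2-TZVP on geometries from B3LYP-D3(BJ)/def2-SVP in the gas phase and every barrier as measured from the reactant at its lowest located minimum. The step then has a barrier that comes to 40.7 kcal/mol in electronic energy above the reactant at its lowest located minimum at ωB97M-V/def2-TZVP//B3LYP-D3(BJ)/def2-SVP in the gas phase.

B: Add the zero-point energy?

A: That gives a barrier that comes to 38.1 kcal/mol in electronic energy with zero-point energy above the reactant at its lowest located minimum at ωB97M-V/def2-TZVP//B3LYP-D3(BJ)/def2-SVP in the gas phase.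

B: Enthalpy?

A: The calculation has a barrier that comes to 38.5 kcal/mol in enthalpy above the reactant at its lowest located minimum at ωB97M-V/def2-TZVP//B3LYP-D3(BJ)/def2-SVP in the gas phase.

B: What is the free energy of activation, exactly?

A: It is the difference between the saddle point and the reactant in the thermodynamic potential at fixed temperature and pressure, both taken at the chosen standard state. Here the step shows a barrier that comes to 37.2 kcal/mol in free energy (harmonic, 1 atm) above the reactant at its lowest located minimum at ωB97M-V/def2-TZVP//B3LYP-D3(BJ)/def2-SVP in the gas phase.

B: And the low modes, and the standard state?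

A: With the low modes treated apart, the step has a barrier that comes to 37.6 kcal/mol in free energy (low modes after Grimme, 1 atm) above the reactant at its lowest located minimum at ωB97M-V/def2-TZVP//B3LYP-D3(BJ)/def2-SVP in the gas phase. On the other standard state, the harmonic route has a barrier that comes to 37.2 kcal/mol in free energy (harmonic, 1 M) above the reactant at its lowest located minimum at ωB97M-V/def2-TZVP//B3LYP-D3(BJ)/def2-SVP in the gas phase. The low-mode route there has a barrier that comes to 37.6 kcal/mol in free energy (low modes after Grimme, 1 M) above the reactant at its lowest located minimum at ωB97M-V/def2-TZVP//B3LYP-D3(BJ)/def2-SVP in the gas phase.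

B: What do these corrections do at the level of the geometries?

A: At B3LYP-D3(BJ)/def2-SVP in the gas phase, electronic energy with zero-point energy in place of electronic energy lowers the barrier, counted from the reactant at its lowest located minimum, by 2.6 kcal/mol. Next, at B3LYP-D3(BJ)/def2-SVP in the gas phase, enthalpy in place of electronic energy lowers the barrier, counted from the reactant at its lowest located minimum, by 2.2 kcal/mol. And at B3LYP-D3(BJ)/def2-SVP in the gas phase, free energy (harmonic, 1 atm) in place of electronic energy lowers the barrier, counted from the reactant at its lowest located minimum, by 3.5 kcal/mol.

B: What about other levels of theory?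

A: Keeping the structures of the saddle point and of the minima on both sides as B3LYP-D3(BJ)/def2-SVP gave them, the barrier in electronic energy above the reactant at its lowest located minimum in the gas phase is 33.9 kcal/mol at B3LYP-D3(BJ)/def2-SVP, 30.4 kcal/mol at B3LYP-D3(BJ)/def2-TZVP, 39.5 kcal/mol at PBE0-D3(BJ)/def2-SVP, 41.5 kcal/mol at ωB97X-D/def2-SVP and 40.7 kcal/mol at ωB97M-V/def2-TZVP.

B: And each shift on its own?

A: Set against B3LYP-D3(BJ)/def2-SVP, B3LYP-D3(BJ)/def2-TZVP//B3LYP-D3(BJ)/def2-SVP lowers the barrier, counted from the reactant at its lowest located minimum, by 3.5 kcal/mol; both barriers are in electronic energy in the gas phase. Next, set against B3LYP-D3(BJ)/def2-SVP, PBE0-D3(BJ)/def2-SVP//B3LYP-D3(BJ)/def2-SVP raises the barrier, counted from the reactant at its lowest located minimum, by 5.6 kcal/mol; both barriers are in electronic energy in the gas phase. And set against B3LYP-D3(BJ)/def2-SVP, ωB97X-D/def2-SVP//B3LYP-D3(BJ)/def2-SVP raises the barrier, counted from the reactant at its lowest located minimum, by 7.6 kcal/mol; both barriers are in electronic energy in the gas phase.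

B: What does a continuum solvent do?

A: The calculation has two solvents, with two models each. At B3LYP-D3(BJ)/def2-SVP, in electronic energy, a conductor-like polarizable continuum model of acetonitrile in place of the gas phase lowers the barrier, counted from the reactant at its lowest located minimum, by 1.8 kcal/mol. Then, at B3LYP-D3(BJ)/def2-SVP, in electronic energy, the SMD (solvation model based on density) continuum model of acetonitrile in place of the gas phase lowers the barrier, counted from the reactant at its lowest located minimum, by 1.6 kcal/mol. For the other solvent, at B3LYP-D3(BJ)/def2-SVP, in electronic energy, a conductor-like polarizable continuum model of toluene in place of the gas phase moves the barrier, counted from the reactant at its lowest located minimum, by 0.9 kcal/mol: the two values count as about the same. Then, at B3LYP-D3(BJ)/def2-SVP, in electronic energy, the SMD (solvation model based on density) continuum model of toluene in place of the gas phase moves the barrier, counted from the reactant at its lowest located minimum, by 0.9 kcal/mol: the two values count as about the same.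

B: Where does the step end up?

A: The step carries a reaction energy that comes to -4.9 kcal/mol in electronic energy between the minima at the two ends of the path at ωB97M-V/def2-TZVP//B3LYP-D3(BJ)/def2-SVP in the gas phase. The calculation also has a reaction energy that comes to -8.0 kcal/mol in electronic energy between the minima at the two ends of the path at B3LYP-D3(BJ)/def2-SVP in the gas phase.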